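`N[CH:2]=[CH2:7].[H]/N=[CH:9]\C(=C)C=O`

What happens when C9 hands its hydrogen H9 over to C7 and bonds to C2, and how high is the climb?

Start with what the forecaster could see: the structures, the bonds that change and the questions asked. It could see no number from the calculation. Partner A is `[H]/N=[CH:9]\C(=C)C=O`, which bears H9 and C9, and partner B is `[CH2:7]=[CH:2]N`, which bears C2 and C7. As drawn, C9 is bonded to H9, doubly to a nitrogen, and to a carbon that carries a methylene end and an aldehyde group. C2 carries the amino group and is doubly bonded to C7. In this step C7-H9 and C2-C9 form, C9-H9 breaks, and C2-C7 drops to a single bond.

The forecaster pictured C9, H9, C7 and C2 in one ring of four atoms, and it reasoned that a hydrogen moving between two carbons there would be cramped and orbitally disfavoured. It expected a barrier typical of forbidden four-centre hydrogen transfers. The forecaster argued that the substituents should offer no rescue. It reasoned that the amino group would make C7 the nucleophilic end of partner B, and that this polarity would be mismatched to C2 making the carbon bond. The forecaster thought that the groups conjugated with C9 would give little help in breaking C9-H9. For H9 in transit, the forecaster expected a position roughly midway between the two carbons, slightly closer to C9. It reasoned that C2-C9 would have to be well developed in the same tight ring. It expected both new bonds to be partly formed and the old ones partly broken, and it concluded that the transition state should sit centrally along the path.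

Now follow the hydrogen through the calculation. On the side it departs from, the path has a C9-H9 distance of 1.10 Å at the reactant end of the path and a C9-H9 distance of 1.23 Å at the transition state. The forecast of 1.38 Å for C9-H9 came out 0.15 Å too long. On the receiving side, the path ends with a C7-H9 distance of 1.10 Å at the product end of the path, and the saddle point has a C7-H9 distance of 1.62 Å at the transition state. The forecast of 1.50 Å for C7-H9 came out 0.12 Å too short. The new carbon-carbon bond has a C2-C9 distance of 1.81 Å, against a C2-C9 distance of 1.54 Å at the product end of the path.

How far has each bond come? For that question, charges are IAO charges and bond orders are Wiberg bond orders in the IAO basis, at B3LYP-D3(BJ)/def2-SVP. C2-C9 stands at 65% of its change in bond order at the transition state, C9-H9 stands at 32% of its change in bond order, and C7-H9 stands at 28% of its change in bond order. The three forming and breaking bonds have made 42% of their change in bond order on average. The saddle point also has a C2-C7 bond order of 1.17, and the changes come with a synchronicity of 0.72 at the transition state. The blind forecast that the transition state would be central holds: this is a central transition state. Along the path the bonds change in one stage, and along the path C2-C9 changes before C7-H9.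

Which way does charge travel? Partner B has given up 0.19 e of charge at the transition state, and partner A has taken up 0.19 e of charge at the transition state. On the frontier orbitals, the gap from the HOMO of partner A to the LUMO of partner B at B3LYP-D3(BJ)/def2-SVP, 8.4 eV, is larger than the gap from the HOMO of partner B to the LUMO of partner A at B3LYP-D3(BJ)/def2-SVP, 2.9 eV.

Now the energy. Unless something else is named, an energy here is an electronic energy at ωB97M-V/def2-TZVP on geometries from B3LYP-D3(BJ)/def2-SVP in the gas phase, and a barrier is counted from the separated molecules. Distortion and interaction divide the climb: the 62.2 kcal/mol of electronic energy to distort partner A, the 14.6 kcal/mol of electronic energy to distort partner B and the electronic interaction energy of -6.9 kcal/mol between them add up to the barrier of 69.9 kcal/mol in electronic energy above the separated molecules at B3LYP-D3(BJ)/def2-SVP in the gas phase. Last comes the full climb: the barrier in electronic energy above the separated molecules in the gas phase, always with the saddle point and the minima on both sides as optimised at B3LYP-D3(BJ)/def2-SVP, comes to 69.9 kcal/mol at B3LYP-D3(BJ)/def2-SVP, 73.2 kcal/mol at M06-2X/def2-TZVP and 74.0 kcal/mol at ωB97M-V/def2-TZVP. The blind forecast of 52.0 kcal/mol for the barrier in electronic energy above the separated molecules at ωB97M-V/def2-TZVP//B3LYP-D3(BJ)/def2-SVP in the gas phase came out 22.0 kcal/mol too low.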